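Which bonds change in the step `FC(F)(F)/[C:2](=[CH:6]/[C:1](c1ccccn1)=[O:5])[O:7][SiH3:8]>>FC(F)(F)[C:2](/[CH:6]=[C:1](/c1ccccn1)[O:5][SiH3:8])=[O:7]`, and what barrier does the calculation find for it?

The bond O5-Si8 has to be made and the bond O7-Si8 has to be broken. As drawn, from left to right, this step is a 1,5-shift of a silyl group between the two oxygens of a silyl enol ether of a 1,3-dicarbonyl compound.

In the reactant `[O:5]=[C:1](/[CH:6]=[C:2](\[O:7][SiH3:8])C(F)(F)F)c1ccccn1` the reacting atoms form a chain that runs O5, C1, C6, C2, O7, with the silyl group at the O7 end. O5 is a carbonyl oxygen, double-bonded to C1 and bearing nothing else. O7 has two single bonds, one to C2 and one to Si8. Si8 carries three hydrogens besides O7, and these three stay on it through the step. C1 bears a pyridine ring, a six-membered ring with one nitrogen, bonded through the ring carbon next to that nitrogen. C2 bears the trifluoromethyl group. C6 stands between C1 and C2 and bears one hydrogen; it has a single bond to C1 and a double bond to C2.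

Si8 is the one group that changes its place, and every carbon keeps the neighbours it has in the reactant. The pyridine ring stays on C1 and the trifluoromethyl group stays on C2, and neither has a bond among those that change. Four bonds of the chain change their order. C1-C6 rises to a double bond and O5-C1 drops to a single bond. C6-C2 drops to a single bond and C2-O7 rises to a double bond.

The product `[O:7]=[C:2](/[CH:6]=[C:1](\[O:5][SiH3:8])c1ccccn1)C(F)(F)F` has Si8 on O5, a new carbonyl group at C2 with O7 as its oxygen, and a new carbon-carbon double bond between C1 and C6, with C1 now bearing the pyridine ring and O5.

Both barriers are electronic energies in the gas phase, counted from the reactant at its lowest located minimum, on geometries from B3LYP-D3(BJ)/def2-SVP. The barrier of this step: 6.9 kcal/mol at B3LYP/def2-SVP; 6.6 kcal/mol at B3LYP-D3(BJ)/def2-SVP; the move, -0.3 kcal/mol. Eight of ten of the 96 steps of its class computed alike show a move between -0.8 kcal/mol and +0.4 kcal/mol, with a median of -0.3 kcal/mol: this step lies inside that span. A small median move, -0.3 kcal/mol: what counts on a next step of this class computed alike is the allowance, 0.7 kcal/mol around the barrier at B3LYP/def2-SVP with the median added: it held in eight of ten or more of these steps. For this step too the sum came within the allowance: 6.6 kcal/mol, 0.0 kcal/mol from its barrier at B3LYP-D3(BJ)/def2-SVP; with nothing added the two barriers lie 0.3 kcal/mol apart; this step is itself among the 96 steps counted.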